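`C/[N:3]=[C:4](\C(F)(F)F)[N:2]=[N+:5]=[N-:1]>>C[n:3]1[c:4](C(F)(F)F)[n:2][n:5][n:1]1`

`COc1ccc(/[C:4](=[N:3]\C)[N:2]=[N+:5]=[N-:1])cc1>>COc1ccc(-[c:4]2[n:3](C)[n:1][n:5][n:2]2)cc1`

Read from left to right, both reactions drawn here are of one class: each is an azide-tetrazole ring closure.

One change between the two drawings: the group on C4. The trifluoromethyl member has a carbon with three fluorines there. The 4-methoxyphenyl member has a benzene ring there, bound to C4 through one ring carbon and carrying a methoxy group on the ring carbon opposite. Everything else in the two reactants is shared. C4 is double-bonded to N3, N3 carries a methyl group, and C4 also holds the azide chain through N2. The chain runs from N2 to N5, which has the formal plus charge, and ends at N1, which has the formal minus charge.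

For the ring closure, the chain end N1 bonds to N3. N3-N1 is the one new bond, and no bond breaks. In the same step N3-C4 and N2-N5 drop to single bonds and C4-N2 rises to a double bond. The varied group sits directly on C4, which takes on no new bond and keeps all its neighbours. C4 stands next to N3, one end of the new bond.

Each product is a tetrazole, a five-membered ring of four nitrogens and one carbon. In it the methyl group stays on N3 and the varied group stays on C4.

For either member a barrier is the height above the reactant at its lowest located minimum; every barrier below is an electronic energy at B3LYP-D3(BJ)/def2-SVP; at 1.0 kcal/mol or less a gap counts as too close to call; both media use one set of geometries, optimised in the gas phase.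

In the gas phase, the trifluoromethyl member has a barrier of 14.6 kcal/mol and the 4-methoxyphenyl member one of 12.8 kcal/mol: the two lie 1.8 kcal/mol apart, and the 4-methoxyphenyl member has the lower barrier.

In a conductor-like polarizable continuum model of acetonitrile one finds a barrier of 14.2 kcal/mol for the trifluoromethyl member and of 12.2 kcal/mol for the 4-methoxyphenyl member; the gap is 2.0 kcal/mol, and the lower barrier is the 4-methoxyphenyl member's.

The barriers move by -0.4 kcal/mol for the trifluoromethyl member and by -0.6 kcal/mol for the 4-methoxyphenyl member between the gas phase and the conductor-like model of acetonitrile; the gap between the two, counted as the 4-methoxyphenyl member's barrier less the trifluoromethyl member's, changes from -1.8 kcal/mol to -2.0 kcal/mol, by 0.2 kcal/mol.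

For the 442 pairs counted in this class, which 386 reactions make up, the median size of a barrier's move is 1.0 kcal/mol, that of a gap's move 0.3 kcal/mol; 0.5 kcal/mol or less is the move of eight gaps in ten; 85 of the pairs have a gap that is called in the gas phase: in the conductor-like model of acetonitrile the order is kept in 62 of these, turned round in none and too close to call in 23; this pair is among those counted.

If a further pair of this class is in question, what the gap is in the gas phase serves as the estimate in the conductor-like model of acetonitrile, and eight of ten stay within 0.5 kcal/mol of that; against a gap's 0.3 kcal/mol, a barrier's own median move is 1.0 kcal/mol: twice as much or more; how true the continuum model is lies outside these numbers.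

For this pair the gap's move is 0.2 kcal/mol: within the 0.5 kcal/mol that covers eight cases of ten; the 4-methoxyphenyl member has the lower barrier in the gas phase and in the conductor-like model of acetonitrile alike: the order holds.

How often such an estimate holds was counted on some computed cases of the class; for further cases it may hold less often.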